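Which groups sit on the reacting atoms of `COC(=O)[N-:7][N+:9](C)=[CH2:5].Br[C:3]#[CH:1]>>COC(=O)[N:7]1[N:9](C)[CH2:5][C:3](Br)=[CH:1]1`? N7 carries the methoxycarbonyl group, and its neighbour N9 carries a methyl group. C5 is a methylene end. On the alkyne, C3 carries bromine and C1 carries a hydrogen.

The step drawn here, read from left to right, is a 1,3-dipolar cycloaddition of an azomethine imine to an alkyne.

What is each molecule? The azomethine imine `[CH2:5]=[N+:9](C)[N-:7]C(=O)OC` is one neutral molecule with two formal charges, negative on N7 and positive on N9, and a double bond from N9 to C5. N7, N9 and C5 make up its three-atom unit, with N7 and C5 at the ends. The alkyne `[CH:1]#[C:3]Br` holds a triple bond between C3 and C1. The one product, `COC(=O)N1C=C(Br)CN1C`, bears no formal charge. Its ring has five members, two of them adjacent nitrogens.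

Which bonds are new on the product side? Two bonds form: C5-C3 joins the methylene end to the bromine-bearing carbon, and N7-C1 joins the ester-bearing nitrogen to the hydrogen-bearing carbon.

Which bonds are gone? No bond breaks outright in the drawing. C5-N9 drops to a single bond. C3-C1, triple on the reactant side, is a double bond on the product side.

Geometries, harmonic frequencies and energies are all computed at B3LYP-D3(BJ)/def2-SVP in the gas phase; in this class two molecules become one; a reaction energy here is the product side's energy less the reactant side's, taken between the separate, relaxed molecules of the two sides; each species counts as an ideal gas at 1 atm, 298.15 K. The correction of this step is +16.0 kcal/mol: its reaction energy is -73.4 kcal/mol in electronic energy and -57.4 kcal/mol in free energy. Two molecules end as one, so free motion has turned into vibration: the entropy term alone comes to +12.9 kcal/mol; the rest of the correction, +3.1 kcal/mol, is zero-point energy and thermal enthalpy.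

Whatever the class, over 22,021 computed steps in which two molecules become one, the largest with 28 non-hydrogen atoms, the corrections have their median at +18.1 kcal/mol; +16.1 kcal/mol to +19.7 kcal/mol holds four in five; for a step whose class is not counted, that gives: electronic reaction energy plus 18.1 kcal/mol, margin 2.0 kcal/mol. The margin is too narrow for some kinds of joining, though, whose correction is only about 15 kcal/mol. The 137 steps counted for this class have their median correction at +18.1 kcal/mol, and four in five of the corrections lie between +16.6 kcal/mol and +19.4 kcal/mol; the step told here stands under that range. The class's rule gives a further step's reaction energy in free energy as its electronic reaction energy plus 18.1 kcal/mol, give or take 1.5 kcal/mol, as far as that range reaches from the median; the two margins come from how far the corrections scatter; the error of the level itself is in neither.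

On this step, by the count of molecules alone, -73.4 kcal/mol plus 18.1 kcal/mol gives -55.3 kcal/mol, 2.1 kcal/mol from the computed -57.4 kcal/mol: outside the count's margin of 2.0 kcal/mol. The class's rule, worked likewise: -73.4 kcal/mol plus 18.1 kcal/mol gives -55.3 kcal/mol, 2.1 kcal/mol from the computed -57.4 kcal/mol, outside the class's margin of 1.5 kcal/mol; the two estimates are equally close.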